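Let us put the step on the board: `CS/[CH:5]=[CH:1]/[CH:9]=[CH2:8].Fc1cc(F)cc([CH:6]=[O:2])c1>>CS[C@@H:5]1[CH:1]=[CH:9][CH2:8][O:2][C@@H:6]1c1cc(F)cc(F)c1`.

Two bonds have to be made, C5-C6 and C8-O2. Nothing is drawn as cut outright; what we give up are double bonds. C5-C1 drops to a single bond, C9-C8 drops to a single bond, C6-O2 drops to a single bond, and C1-C9 rises to a double bond. C5 carries the methylthio group, C6 carries the difluorophenyl ring, and in the product C5, C1, C9, C8, O2 and C6 make up a six-membered ring.

The step drawn here, read from left to right, is a hetero-Diels-Alder reaction of a diene with a heterodienophile.

We take the endo saddle point, where the reacting atoms form a ring of six atoms. The saddle point and the minima on both sides are optimised at B3LYP-D3(BJ)/def2-SVP, and every other level we write up is a single point on those geometries. So we have open questions. How high is the barrier at each level? How far apart do the levels stand? Where does the reaction energy come out?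

Unless something else is named, an energy here is an electronic energy at B3LYP-D3(BJ)/def2-SVP in the gas phase and a barrier is counted from the separated molecules. We start the column with a barrier that comes to 16.2 kcal/mol above the separated molecules, in electronic energy at B3LYP-D3(BJ)/def2-SVP in the gas phase. Beneath it we write a barrier that comes to 17.9 kcal/mol above the separated molecules, in electronic energy at PBE0-D3(BJ)/def2-TZVP//B3LYP-D3(BJ)/def2-SVP in the gas phase. Then comes a barrier that comes to 23.3 kcal/mol above the separated molecules, in electronic energy at ωB97M-V/def2-TZVP//B3LYP-D3(BJ)/def2-SVP in the gas phase.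

Now the two ends of the step, product against reactants. We begin this column with a -19.3 kcal/mol reaction energy between the separate, relaxed molecules of the two sides, in electronic energy at B3LYP-D3(BJ)/def2-SVP in the gas phase. Beneath it goes a -22.1 kcal/mol reaction energy between the separate, relaxed molecules of the two sides, in electronic energy at PBE0-D3(BJ)/def2-TZVP//B3LYP-D3(BJ)/def2-SVP in the gas phase. Then we enter a -21.9 kcal/mol reaction energy between the separate, relaxed molecules of the two sides, in electronic energy at ωB97M-V/def2-TZVP//B3LYP-D3(BJ)/def2-SVP in the gas phase.

Back to the saddle point, then: how far does each single point stand from the level of the geometry? Set against B3LYP-D3(BJ)/def2-SVP, PBE0-D3(BJ)/def2-TZVP//B3LYP-D3(BJ)/def2-SVP raises the barrier, counted from the separated molecules, by 1.7 kcal/mol; both barriers are in electronic energy in the gas phase. And the second single point? Set against B3LYP-D3(BJ)/def2-SVP, ωB97M-V/def2-TZVP//B3LYP-D3(BJ)/def2-SVP raises the barrier, counted from the separated molecules, by 7.1 kcal/mol; both barriers are in electronic energy in the gas phase.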